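Notes for later, on this step: `C[Se@:3](=[O:2])[CH:4]1CCC(C#N)(C#N)C[CH2:1]1>>C[Se:3][OH:2].N#CC1(C#N)CC[CH:4]=[CH:1]C1`

Bonds to make and break: H1-O2 forms, H1-C1 breaks and C4-Se3 breaks. C1-C4 rises to a double bond and Se3-O2 drops to a single bond. On the left, Se3 carries a methyl group, O2 and the ring carbon C4. C1 is a ring neighbour of C4 and holds H1, and another ring carbon bears two cyano groups. That ring has six atoms. On the right stand two molecules: the ring, still six-membered, with its double bond between C1 and C4, and a small selenium compound in which Se3 keeps its methyl group and O2 now carries the former H1.

As drawn, from left to right, this step is a selenoxide syn elimination.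

At the saddle point the reacting atoms C1, C4, Se3, O2 and H1 form a ring of five atoms. The saddle point and the minima on both sides were optimised at B3LYP-D3(BJ)/def2-SVP. The other two levels, B3LYP/def2-SVP and M06-2X/6-31G(d), are single points on those geometries. How high is the barrier at each of the three levels? How many kcal/mol lie between them?

One convention for the energies: what follows is electronic energy at B3LYP-D3(BJ)/def2-SVP in the gas phase, with each barrier counted from the reactant at its lowest located minimum, wherever nothing else is named.

Shifts to begin with. Take the pair that share a basis set, whose names differ by the dispersion term. At B3LYP-D3(BJ)/def2-SVP, in electronic energy, the D3(BJ) dispersion term raises the barrier, counted from the reactant at its lowest located minimum, by 1.5 kcal/mol. Next comes the other functional with its own basis set: with B3LYP-D3(BJ)/def2-SVP as the reference, M06-2X/6-31G(d)//B3LYP-D3(BJ)/def2-SVP gives a barrier, counted from the reactant at its lowest located minimum, that is 6.2 kcal/mol higher, in electronic energy in the gas phase.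

Now the heights themselves, taken in the same order. With the saddle point and the minima on both sides kept as optimised at B3LYP-D3(BJ)/def2-SVP, the barrier in electronic energy above the reactant at its lowest located minimum in the gas phase comes to 21.2 kcal/mol at B3LYP-D3(BJ)/def2-SVP, 19.7 kcal/mol at B3LYP/def2-SVP and 27.4 kcal/mol at M06-2X/6-31G(d).

Then the two sides of the step, each molecule on its own. What separates products from reactant at each level? The step as a whole comes out with a 1.1 kcal/mol reaction energy in electronic energy between the separate, relaxed molecules of the two sides at B3LYP-D3(BJ)/def2-SVP in the gas phase. Beside that stands a -7.0 kcal/mol reaction energy in electronic energy between the separate, relaxed molecules of the two sides at B3LYP/def2-SVP//B3LYP-D3(BJ)/def2-SVP in the gas phase. The third value is a 0.9 kcal/mol reaction energy in electronic energy between the separate, relaxed molecules of the two sides at M06-2X/6-31G(d)//B3LYP-D3(BJ)/def2-SVP in the gas phase.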